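In `CNC(=O)[c:4]1[n:2][n:7][cH:6][n:3][n:9]1.C[C:8]#[CH:10]>>CNC(=O)[C@@:4]12[N:2]=[N:7][C@@H:6]([N:3]=[N:9]1)[CH:10]=[C:8]2C`, two bonds have to be made, C4-C8 and C6-C10, and no bond has to be broken outright. As drawn, from left to right, this step is a Diels-Alder reaction of an azine with an alkyne. The azine `CNC(=O)[c:4]1[n:2][n:7][cH:6][n:3][n:9]1` is a six-membered ring of four nitrogens and two carbons, running C4, N2, N7, C6, N3, N9 round the ring, with C4 and C6 opposite each other. C4 carries an amide group, whose carbonyl carbon is bonded to a nitrogen bearing one methyl group and one hydrogen; C6 carries a hydrogen. The alkyne `[CH:10]#[C:8]C` has a methyl group on C8 and a hydrogen on C10. As drawn, the methyl-bearing C8 joins the amide-bearing C4, and C10 joins C6. The product `CNC(=O)[C@:4]12[N:2]=[N:7][C@H:6]([CH:10]=[C:8]1C)[N:3]=[N:9]2` is a bicycle with C4 and C6 as its bridgeheads, linked by three bridges of two atoms each. N2-N7 and N9-N3 each rises to a double bond. C4-N2, C4-N9, N3-C6 and N7-C6 each drops to a single bond. C8-C10, the triple bond of the alkyne, drops to a double bond. No structure was relaxed in a solvent model: each such model acts on the gas-phase geometries as they are; as its zero a barrier has the separated molecules; one level serves throughout, B3LYP-D3(BJ)/def2-SVP, and the energies are electronic. The barrier of this step is 10.6 kcal/mol in a conductor-like polarizable continuum model of acetonitrile, 12.7 kcal/mol in the SMD (solvation model based on density) continuum model of acetonitrile: the change of model shifts the barrier by +2.1 kcal/mol. Among the steps counted for the class, 57 in all, the shift of the barrier has +2.0 kcal/mol as its median and +1.4 kcal/mol to +2.5 kcal/mol as the span of eight in ten; this step belongs to those counted and lies within that span. Should a further step of the class come up, its barrier in the conductor-like model of acetonitrile plus 2.0 kcal/mol stands for the one in the SMD model of acetonitrile, in most cases within 0.6 kcal/mol (so far does the span reach from its median); no error of a continuum model is in that margin, only the spread of the shift. On the present step 10.6 kcal/mol plus 2.0 kcal/mol comes out at 12.6 kcal/mol, while the SMD model of acetonitrile gives 12.7 kcal/mol, and that leaves 0.1 kcal/mol, inside the margin; had nothing been added, 2.1 kcal/mol would lie between the two.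

How often such an estimate holds was counted on some computed cases of the class; for further cases it may hold less often.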